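`FC(F)(F)O[C@H:8]1[CH2:4][C@H:5]2[CH:11]=[CH:2][C@@H:6]1[CH:1]=[CH:7]2>>FC(F)(F)O[CH:8]=[CH2:4].[cH:5]1[cH:11][cH:2][cH:6][cH:1][cH:7]1`

`O=C(C(F)(F)F)[C@@H:8]1[CH2:4][C@@H:5]2[CH:11]=[CH:2][C@H:6]1[CH:1]=[CH:7]2>>O=C(C(F)(F)F)[CH:8]=[CH2:4].[cH:5]1[cH:11][cH:2][cH:6][cH:1][cH:7]1`

The two reactions drawn here belong to one class: read from left to right, each is a retro-Diels-Alder loss of an alkene from a bicyclooctadiene to an arene.

The two structures differ in one group, the one on C8. In the trifluoromethoxy member an oxygen atom stands between C8 and the trifluoromethyl group; in the trifluoroacetyl member a carbonyl carbon stands in that place, carrying the trifluoromethyl group and a doubly bonded oxygen. The rest of each reactant is one carbon skeleton: the bridgeheads C5 and C6 are linked by three bridges, namely the alkene bridges C11-C2 and C1-C7 and the saturated bridge C8-C4, in which C4 is a methylene carbon and C8 bears one hydrogen beside the varied group. In both reactions two bonds break, C5-C4 and C6-C8, and no bond forms between atoms that were unconnected. C8-C4 rises to a double bond. The varied group sits directly on a reacting atom: C8 gives up its bond to C6, and the group stays bonded to C8. The atoms C5, C11, C2, C6, C1 and C7, already joined in a ring in the reactant, make up benzene, a product of both reactions. The other product is the alkene of C8 and C4: trifluoromethyl vinyl ether from the trifluoromethoxy member, and from the trifluoroacetyl member the vinyl ketone that carries a trifluoromethyl group.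

The numbers compared are electronic energies in the gas phase; the zero of both barriers is the reactant at its lowest located minimum; one set of geometries, from B3LYP-D3(BJ)/def2-SVP, serves both levels; a gap is called only where it is larger than 1.0 kcal/mol. At B3LYP/def2-SVP one finds a barrier of 34.0 kcal/mol for the trifluoromethoxy member and of 19.3 kcal/mol for the trifluoroacetyl member; the gap is 14.7 kcal/mol, and the lower barrier is the trifluoroacetyl member's. At B3LYP-D3(BJ)/def2-SVP the barrier is 32.8 kcal/mol for the trifluoromethoxy member and 18.2 kcal/mol for the trifluoroacetyl member: the trifluoroacetyl member has the lower barrier, by 14.6 kcal/mol. The trifluoromethoxy member's barrier moves by -1.2 kcal/mol from B3LYP/def2-SVP to B3LYP-D3(BJ)/def2-SVP, the trifluoroacetyl member's by -1.1 kcal/mol; with its sign, as the trifluoroacetyl member's barrier less the trifluoromethoxy member's, the gap reads -14.7 kcal/mol and then -14.6 kcal/mol: a move of 0.1 kcal/mol. With 86 pairs of 83 reactions of this class counted, by size, the median move is 1.1 kcal/mol for a barrier and 0.1 kcal/mol for a gap, and eight gaps of ten move by 0.3 kcal/mol or less; counted over the 36 pairs whose gap is called at B3LYP/def2-SVP: the same order at B3LYP-D3(BJ)/def2-SVP in 35, the other order in none, too close to call in 1; this pair is among those counted. Where a further pair of the class comes in, the gap at B3LYP/def2-SVP stands for the gap at B3LYP-D3(BJ)/def2-SVP, give or take 0.3 kcal/mol in eight cases of ten; a single barrier is another matter: its median move, 1.1 kcal/mol, is at least twice the gap's, 0.1 kcal/mol; these numbers are on the change of level alone, not on how true either level is. Worked on this pair: a move of 0.1 kcal/mol, within the allowance of 0.3 kcal/mol; and the order stands: the lower barrier is the trifluoroacetyl member's at B3LYP/def2-SVP and at B3LYP-D3(BJ)/def2-SVP.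

How often such an estimate holds was counted on some computed cases of the class; for further cases it may hold less often.

With the geometries unchanged, a better level, ωB97M-V/def2-TZVP, gives barriers of 39.9 kcal/mol for the trifluoromethoxy member and 26.8 kcal/mol for the trifluoroacetyl member.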